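`FC(F)(F)[C:5]([CH:7]=[C:1]=[O:10])=[O:9].C[Si](C)(C)[C:6]#[CH:4]>>C[Si](C)(C)[c:6]1[c:1](=[O:10])[cH:7][c:5](C(F)(F)F)[o:9][cH:4]1`

`C[C:5](=[O:9])[CH:7]=[C:1]=[O:10].C[Si](C)(C)[C:6]#[CH:4]>>C[Si](C)(C)[c:6]1[c:1](=[O:10])[cH:7][c:5](C)[o:9][cH:4]1`

Read from left to right, both reactions drawn here are of one class: each is a [4+2] cycloaddition of an alpha-oxoketene with an alkyne to a 4H-pyran-4-one.

What stays the same in both reactions is the alkyne, `[CH:4]#[C:6][Si](C)(C)C`, and the four-atom chain O9, C5, C7, C1 of its partner. The alkyne is terminal: C6 carries the trimethylsilyl group and C4 carries a hydrogen. The partner is `[O:10]=[C:1]=[CH:7][C:5](=[O:9])C(F)(F)F` in the trifluoromethyl member and `C[C:5](=[O:9])[CH:7]=[C:1]=[O:10]` in the methyl member. In each, C5 is a ketone carbon double-bonded to O9 and joined to C7, and C1 is the ketene carbon, double-bonded to C7 and to O10. Two bonds form, O9-C4 and C1-C6, and no bond breaks. C5-C7 rises to a double bond. O9-C5 and C7-C1 each drop to a single bond, and C4-C6 drops to a double bond. The one group that is changed stands on C5: a trifluoromethyl group in the trifluoromethyl member, a methyl group in the methyl member. C5 is the end of neither new bond; it is directly bonded to O9, an end of the new O9-C4 bond. Each product contains a six-membered ring with one ring oxygen. The ring runs O9, C4, C6, C1, C7, C5, with O10 as the ketone oxygen on C1. The products are `C[Si](C)(C)c1coc(C(F)(F)F)cc1=O` for the trifluoromethyl member and `Cc1cc(=O)c([Si](C)(C)C)co1` for the methyl member.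

The geometries come from the gas phase for both media; a gap is called only where it is larger than 1.0 kcal/mol; all barriers here are electronic energies from one level, B3LYP-D3(BJ)/def2-SVP; the two barriers have the same kind of zero: the separated molecules. In the gas phase, the trifluoromethyl member has a barrier of 9.3 kcal/mol and the methyl member one of 11.6 kcal/mol, a gap of 2.3 kcal/mol with the trifluoromethyl member as the lower. In a conductor-like polarizable continuum model of acetonitrile the calculation gives 12.0 kcal/mol for the trifluoromethyl member and 15.0 kcal/mol for the methyl member; between the two lies a gap of 3.0 kcal/mol, the trifluoromethyl member being the lower. Going from the gas phase to the conductor-like model of acetonitrile, the barrier of the trifluoromethyl member moves by +2.7 kcal/mol, that of the methyl member by +3.4 kcal/mol; the gap between the two, counted as the methyl member's barrier less the trifluoromethyl member's, changes from +2.3 kcal/mol to +3.0 kcal/mol, by 0.7 kcal/mol. Among 301 counted pairs that 218 reactions of the class form, 2.6 kcal/mol is the median size of a barrier's move and 0.4 kcal/mol that of a gap's; eight of ten gaps move by 0.7 kcal/mol or less; of the 196 pairs whose gap is called in the gas phase, the order in the conductor-like model of acetonitrile is the same in 170, the reverse in 2 and too close to call in 24; this pair is one of those counted. With a further pair of the class in view, what the gap is in the gas phase serves as the estimate in the conductor-like model of acetonitrile, and eight of ten stay within 0.7 kcal/mol of that; a barrier by itself moves by 2.6 kcal/mol in the median, at least twice as far as a gap (0.4 kcal/mol); what is counted is what the change of medium does to a pair's gap, not the error of the continuum model. The gap of this pair moves by 0.7 kcal/mol, which lies within the 0.7 kcal/mol that covers eight cases of ten; and the order stands: the lower barrier is the trifluoromethyl member's in the gas phase and in the conductor-like model of acetonitrile.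

How often such an estimate holds was counted on some computed cases of the class; for further cases it may hold less often.

On the same geometries the more reliable ωB97M-V/def2-TZVP gives gas-phase barriers of 17.4 kcal/mol for the trifluoromethyl member and 20.0 kcal/mol for the methyl member.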